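A: Start with `[H]/[N:5]=[C:8](/[CH:9]=[CH:7]\N=C)[NH:6]N`. C8 carries three neighbours: the imine nitrogen N5, the hydrazine nitrogen N6 and the alkene carbon C9. C9 is joined by a double bond to C7, and C7 bears the nitrogen of a methylene imine group.

B: And the product?

A: `C=N[CH:7]([CH:9]=[C:8]=[NH:5])[NH:6]N`. The hydrazine group now stands on C7. N6-C7 forms and N6-C8 breaks, all in the same step.

B: What happens to the carbon chain in the drawing?

A: C7-C9 drops to a single bond. C8-C9 rises to a double bond. C8 is then left with two double bonds, one to C9 and one to N5, and C7 has four single bonds.

B: Which atoms close up at the saddle point?

A: N6, C7, C9 and C8 form a ring of four reacting atoms there. N5 stands outside that ring.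

B: Then the open points. How high is the climb for such a shift of N6? And how does the number differ when other levels are applied to the same optimised structures?

A: The convention comes before any energy: the level is B3LYP-D3(BJ)/def2-SVP in the gas phase and the energies are given in electronic energy, unless something else is named; a barrier is counted from the minimum at the reactant end of the path. The saddle point and the minima on both sides were optimised there, and every other level is a single point on them.

B: Begin with the shifts, please. What happens when the dispersion term is left off?

A: The calculation finds that in electronic energy in the gas phase, the change from B3LYP-D3(BJ)/def2-SVP to B3LYP/def2-SVP//B3LYP-D3(BJ)/def2-SVP moves the barrier, counted from the minimum at the reactant end of the path, by 0.9 kcal/mol, which counts as about the same.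

B: And the third level?

A: There, in electronic energy in the gas phase, the change from B3LYP-D3(BJ)/def2-SVP to M06-2X/def2-TZVP//B3LYP-D3(BJ)/def2-SVP moves the barrier, counted from the minimum at the reactant end of the path, by 0.1 kcal/mol, which counts as about the same.

B: Now the barriers themselves, in that order of levels.

A: Computed side by side, keeping the structures of the saddle point and of the minima on both sides as B3LYP-D3(BJ)/def2-SVP gave them, the barrier in electronic energy above the minimum at the reactant end of the path in the gas phase is 65.3 kcal/mol at B3LYP-D3(BJ)/def2-SVP, 66.2 kcal/mol at B3LYP/def2-SVP and 65.2 kcal/mol at M06-2X/def2-TZVP.

B: One thing remains. What does the step cost between the two minima?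

A: The geometry's own level yields a reaction energy of 26.3 kcal/mol in electronic energy between the minima at the two ends of the path at B3LYP-D3(BJ)/def2-SVP in the gas phase. The next single point has a reaction energy of 27.0 kcal/mol in electronic energy between the minima at the two ends of the path at B3LYP/def2-SVP//B3LYP-D3(BJ)/def2-SVP in the gas phase. The third entry is a reaction energy of 20.5 kcal/mol in electronic energy between the minima at the two ends of the path at M06-2X/def2-TZVP//B3LYP-D3(BJ)/def2-SVP in the gas phase.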